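Let us start with what the forecaster had in front of it: the drawn structures, the list of bonds that change, the level, the medium and what was asked. It had no number of the calculation, neither an energy nor a distance. Everything it offered came from looking at the drawing. We put that drawing on the board: `CCC(=O)[C:7]1=[CH:9][C@@H:3](OC)[C:2]1=O>>CCC(=O)[C:7](/[CH:9]=[CH:3]/OC)=[C:2]=O`.

The step drawn here, read from left to right, is an electrocyclic ring opening of a cyclobutenone to a vinylketene.

Let us walk round the left-hand side. We see a four-membered ring. Its atoms are C2, C3, C9 and C7. C2 is the carbonyl carbon of the ring. C3 is the saturated ring carbon, and it bears the methoxy group and a hydrogen. C7 and C9 share the ring double bond. C7 also bears the propanoyl group, and C9 bears a hydrogen. On the right-hand side the ring is gone. C2-C3 breaks. C2-C7 rises to a double bond, and C2 is then the middle carbon of the ketene. C9-C3 rises to a double bond, with the methoxy group on its terminus. C7-C9 drops to a single bond.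

How would someone reason forward from this drawing? The forecaster thought the opening should be eased by what the ring gives up on becoming a ketene and a conjugated alkene. The forecaster reasoned that the methoxy group on C3 should weaken the breaking bond by pushing electron density into the ring. It reasoned that the propanoyl group on C7 would delocalise the developing charge. The forecaster concluded with one figure for the barrier. For the geometry the forecaster pictured the breaking bond stretched beyond a normal single bond but short of the open product. It expected one particular distance for C2-C3 at the transition state. The forecaster reasoned that the new pi system should be only partly developed at that point. The forecaster concluded that the transition state should sit centrally along the path.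

Now we turn to the calculation, and we take the path as a whole. The path has a single stage. For the energies, unless something else is named, an energy here is an electronic energy at ωB97M-V/def2-TZVP on geometries from B3LYP-D3(BJ)/def2-SVP in the gas phase, and a barrier is counted from the minimum at the reactant end of the path. For the opening of the ring the calculation finds a -13.0 kcal/mol reaction energy in electronic energy between the minima at the two ends of the path at ωB97M-V/def2-TZVP//B3LYP-D3(BJ)/def2-SVP in the gas phase. How high is the pass on the way there? The barrier in electronic energy above the minimum at the reactant end of the path in the gas phase, always with the saddle point and the minima on both sides as optimised at B3LYP-D3(BJ)/def2-SVP, comes to 16.5 kcal/mol at B3LYP-D3(BJ)/def2-SVP, 16.9 kcal/mol at B3LYP/6-31G(d), 17.1 kcal/mol at B3LYP-D3(BJ)/6-31G(d), 18.5 kcal/mol at PBE0-D3(BJ)/def2-SVP and 20.5 kcal/mol at ωB97M-V/def2-TZVP. The blind forecast of 26.0 kcal/mol for the barrier in electronic energy above the minimum at the reactant end of the path at ωB97M-V/def2-TZVP//B3LYP-D3(BJ)/def2-SVP in the gas phase came out 5.5 kcal/mol too high.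

Now we change the surroundings of the molecule on the board. Going from the gas phase to a conductor-like polarizable continuum model of acetonitrile at B3LYP-D3(BJ)/def2-SVP, in electronic energy, lowers the barrier, counted from the reactant at its lowest located minimum, by 1.6 kcal/mol. Going from the gas phase to a conductor-like polarizable continuum model of toluene at B3LYP-D3(BJ)/def2-SVP, in electronic energy, moves the barrier, counted from the reactant at its lowest located minimum, by 0.7 kcal/mol, which counts as about the same.

We go back to the drawing and to the bond that breaks. The optimised structures have C2-C3 at 1.59 Å at the reactant end of the path and C2-C3 at 2.02 Å at the transition state. The forecast of 2.10 Å for C2-C3 came out 0.08 Å too long, which counts as a hit.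

How far have the bonds come at that point? For this question, charges are IAO charges and bond orders are Wiberg bond orders in the IAO basis, at B3LYP-D3(BJ)/def2-SVP. The breaking bond keeps a bond order of 0.44 for C2-C3 at the transition state. The three bonds that change order show a bond order of 1.23 for C2-C7, a bond order of 1.27 for C9-C3 and a bond order of 1.41 for C7-C9. C2-C3 has made 51% of its change in bond order. The blind forecast that the transition state would be central holds: this is a central transition state.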